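In `c1ccc(O[C@H:1]([CH2:6][CH:8]=[CH2:9])[CH:2]=[CH2:7])cc1` a phenoxy group sits on C1 through its oxygen, and the same carbon bears one hydrogen, the vinyl group C2-C7 and the allyl group built from C6, C8 and C9. The step leads to `c1ccc(O/[CH:1]=[CH:2]/[CH2:7][CH2:9][CH:8]=[CH2:6])cc1`. The step drawn here, read from left to right, is a Cope rearrangement.

C1 is the stereocentre of the reactant as drawn, and it is the one carbon of the reacting set that carries a heteroatom. C2 and C8 each bear one hydrogen. C7 and C9 are terminal methylene carbons, and C6 is a methylene carbon between C1 and C8. The two double bonds of the reactant, C2-C7 and C8-C9, are linked through the chain C2, C1, C6, C8, and C1-C6 is the single bond at the centre of that chain.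

The bond C6-C1 breaks. The new bond C9-C7 forms between the two methylene ends. In the same step C1-C2 rises to a double bond and C8-C6 rises to a double bond, while C9-C8 drops to a single bond and C2-C7 drops to a single bond. At the saddle point the reacting atoms form a ring of six atoms, a chair.

New in the product are the link between C7 and C9, the double bond C1-C2, drawn trans, and the terminal double bond C8-C6. C1 now bears the oxygen, one hydrogen and C2, and it is no stereocentre any more. C6 is now the methylene end of a vinyl group. The phenyl ring is drawn alike on both sides, and none of its bonds is among those that change.

On geometries from B3LYP-D3(BJ)/def2-SVP throughout: electronic energies in the gas phase, with barriers from the reactant at its lowest located minimum. At B3LYP-D3(BJ)/def2-SVP this step's barrier is 31.8 kcal/mol, at B3LYP-D3(BJ)/def2-TZVP 32.0 kcal/mol: a move by +0.2 kcal/mol. The 506 steps of its class computed alike show -0.3 kcal/mol in the median for that change, eight of ten between -1.0 kcal/mol and +0.7 kcal/mol: this step lies inside that span. Between B3LYP-D3(BJ)/def2-SVP and B3LYP-D3(BJ)/def2-TZVP the class's median move is small, -0.3 kcal/mol: on a next step of this class computed alike it is the allowance that counts: 1.0 kcal/mol around the barrier at B3LYP-D3(BJ)/def2-SVP with the median added, as in eight of ten or more of these steps. Held against this step: the sum, 31.5 kcal/mol, lies 0.5 kcal/mol from the barrier at B3LYP-D3(BJ)/def2-TZVP, 32.0 kcal/mol: inside the allowance. With the geometries unchanged, a better level, ωB97M-V/def2-TZVP, gives this step a barrier of 39.0 kcal/mol.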